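`CCC[C:5]#[N+:3][CH-:1][C:2](C)=[CH2:6]`

Start with what hangs on the reacting atoms. C5 carries a propyl chain and is triply bonded to N3, the atom with the formal plus charge. N3 is bonded to C1, a carbon with one hydrogen and the formal minus charge. C1 is bonded to C2, which carries a methyl group and is double-bonded to C6, a methylene end. The reaction as drawn: `CCC[C:5]#[N+:3][CH-:1][C:2](C)=[CH2:6]>>CCC[C:5]1=[N:3][CH:1]=[C:2](C)[CH2:6]1`. The step drawn here, read from left to right, is a 1,5-electrocyclisation of a C-vinyl nitrile ylide.

Now read the two sides against each other. Walking along the chain, the atoms run C5, N3, C1, C2, C6, so C5 and C6 are its two ends, and C5-C6 is the one bond that forms. The drawn product holds a five-membered ring with one nitrogen in it. C5-N3 is drawn triple on the left of the arrow and double on the right. C1-C2 rises to a double bond, and C2-C6 drops to a single bond. On the right, C6 is a ring methylene between C2 and C5, and C1 is a ring carbon with one hydrogen between N3 and C2. The formal charges on N3 and C1 are gone from the drawing. The propyl chain stays on C5 and the methyl group stays on C2. No hydrogen moves anywhere in the drawing.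

That is everything the structures give. The energies and the course of the bond changes have to come from the calculation. Conventions for these notes: the setting, unless another is named: electronic energy, B3LYP-D3(BJ)/def2-SVP, the gas phase, with a barrier measured from the minimum at the reactant end of the path, and the charges are IAO charges and the bond orders are of Wiberg's kind, in the IAO basis. The path runs in one stage.

Where does the transition state lie? The transition state is reached at 33% of the stretch of the path in which the bonds change. How high does the path go there? The calculation gives a barrier of 12.6 kcal/mol at B3LYP-D3(BJ)/def2-SVP in the gas phase, in electronic energy, above the minimum at the reactant end of the path. Right beside it stands a barrier of 10.2 kcal/mol at ωB97M-V/def2-TZVP//B3LYP-D3(BJ)/def2-SVP in the gas phase, in electronic energy, above the minimum at the reactant end of the path. How far has the bond change come at the transition state? Judged by how far the bond change has come at the transition state, 25% (under 40% early, over 60% late), the transition state is early; the per cent of the stretch says where it lies on the way, which is another measure.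

The atoms to watch from here are C5 and C6: at 49% of the stretch of the path in which the bonds change, the electronic energy at B3LYP-D3(BJ)/def2-SVP in the gas phase is 10.2 kcal/mol above the minimum at the reactant end of the path, with C5-C6 at 2.26 Å (bond order 0.50). By what point has C5-C6 made half of its change? C5-C6 has made half of its change by 52% of the stretch of the path in which the bonds change. Then C5-C6 once again: at 96% of the stretch of the path in which the bonds change, the electronic energy at B3LYP-D3(BJ)/def2-SVP in the gas phase is 25.8 kcal/mol below the minimum at the reactant end of the path, with C5-C6 at 1.69 Å (bond order 0.94).

At 96% of that stretch the path is not yet at its end: the energy there lies 15.6 kcal/mol above the minimum at the product end of the path. The step has a reaction energy of -41.4 kcal/mol at B3LYP-D3(BJ)/def2-SVP in the gas phase, in electronic energy, between the minima at the two ends of the path. B3LYP-D3(BJ)/def2-SVP puts this step's reaction energy too high: on the same geometries ωB97M-V/def2-TZVP gives -49.8 kcal/mol.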